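`C[C:5]1=[CH:6][CH:1]=[C:2](C(F)F)[CH2:7][S:10](=O)(=O)[CH2:4]1`

Bonds to break: C7-S10 and C4-S10, both to the same sulfur, in `C[C:5]1=[CH:6][CH:1]=[C:2](C(F)F)[CH2:7][S:10](=O)(=O)[CH2:4]1>>C[C:5](/[CH:6]=[CH:1]\[C:2](C(F)F)=[CH2:7])=[CH2:4].O=[S:10]=O`. The step drawn here, read from left to right, is a cheletropic loss of sulfur dioxide from a 2,7-dihydrothiepine 1,1-dioxide to a hexa-1,3,5-triene whose middle double bond is cis along the chain. No two atoms that stand unbonded on the left get a bond between them on the right; every new bond on the product side is a double bond between carbons that are already neighbours. The left side is one molecule, a ring of seven atoms, six carbons and one sulfur, running S10, C4, C5, C6, C1, C2, C7 and back to S10. S10 bears two oxygens, each drawn with a double bond. The ring holds double bonds at C6-C5 and C2-C1. C4 and C7 are methylene carbons, each with two hydrogens. C5 bears a methyl group, C2 a difluoromethyl group, and C6 and C1 one hydrogen each. The right side is two molecules: the open-chain triene, with C4 and C7 as its methylene ends, and sulfur dioxide, made of S10 and its two oxygens. C5-C4 rises to a double bond. C7-C2 rises to a double bond. C1-C6 rises to a double bond. C6-C5 drops to a single bond. C2-C1 drops to a single bond. Each reaction energy is taken between the separate, relaxed molecules of the two sides; the geometries come from B3LYP-D3(BJ)/def2-SVP and stay the same at both levels; electronic energies in the gas phase are used throughout. This step's reaction energy is 20.2 kcal/mol at B3LYP-D3(BJ)/def2-SVP and 26.4 kcal/mol at ωB97M-V/def2-TZVP; the shift is +6.2 kcal/mol. For this class (137 counted steps), the same change of level shifts the reaction energy by +7.2 kcal/mol in the median, by +5.3 kcal/mol to +8.6 kcal/mol in eight of ten; this step is among those counted and lies inside that span. Given a further step of the class, the estimate of the reaction energy at ωB97M-V/def2-TZVP is the value at B3LYP-D3(BJ)/def2-SVP plus 7.2 kcal/mol; 1.9 kcal/mol is the margin, that span's farthest reach from its median; it is the shift's spread that the margin measures: how near either level comes to the true value is another matter. This step by the rule: 20.2 kcal/mol plus 7.2 kcal/mol comes to 27.4 kcal/mol; the value computed at ωB97M-V/def2-TZVP is 26.4 kcal/mol; the two values lie 1.0 kcal/mol apart, inside the margin; taken over unchanged, the value at B3LYP-D3(BJ)/def2-SVP would lie 6.2 kcal/mol from the one at ωB97M-V/def2-TZVP.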